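`[O:7]=[CH2:6].[H]/N=[CH:8]\[CH:3]=O`

Four atoms make the ring where everything happens at the saddle point: C6, O7, C3 and C8. I start there and read the two molecules around it.

One partner is `[O:7]=[CH2:6]`, with C6 doubly bonded to O7. The other is `[H]/N=[CH:8]\[CH:3]=O`, where the imine carbon C8 is joined directly to the aldehyde carbon C3. The product is `[H]/N=[CH:8]\[CH2:6][O:7][CH:3]=O`. I compare the drawings bond by bond. C6-C8 forms. C3-O7 forms. C3-C8 breaks. C6-O7 drops to a single bond. So the two atoms of the small carbonyl compound slip in between C8 and C3, and what was an aldehyde carbon ends up as a formate ester carbon bound to O7. The imine nitrogen and the oxygen on C3 keep their drawn bonds. The whole step, written out, is `[O:7]=[CH2:6].[H]/N=[CH:8]\[CH:3]=O>>[H]/N=[CH:8]\[CH2:6][O:7][CH:3]=O`.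

Now the geometries. The saddle point and the minima on both sides were optimised at B3LYP-D3(BJ)/def2-SVP in the gas phase. Every other level is a single point on those structures. I fix the convention before I touch an energy: unless something else is named, an energy here is an electronic energy at B3LYP-D3(BJ)/def2-SVP in the gas phase, and a barrier is counted from the separated molecules.

My questions are plain. How high is the barrier at the geometry's own level? What does each of the other levels give for it? By how much does each differ from the starting value, and in which direction?

I begin at home, where the calculation finds a 51.2 kcal/mol barrier in electronic energy above the separated molecules at B3LYP-D3(BJ)/def2-SVP in the gas phase. Next I switch off the dispersion term and keep everything else, which leaves a 54.5 kcal/mol barrier in electronic energy above the separated molecules at B3LYP/def2-SVP//B3LYP-D3(BJ)/def2-SVP in the gas phase. Then I move on to a different level on those structures and obtain a 51.2 kcal/mol barrier in electronic energy above the separated molecules at M06-2X/def2-TZVP//B3LYP-D3(BJ)/def2-SVP in the gas phase. The final level in my row yields a 52.7 kcal/mol barrier in electronic energy above the separated molecules at ωB97M-V/def2-TZVP//B3LYP-D3(BJ)/def2-SVP in the gas phase.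

Barriers done. Now the shifts, in that order of levels. For the dispersion term, at B3LYP-D3(BJ)/def2-SVP, in electronic energy, the D3(BJ) dispersion term lowers the barrier, counted from the separated molecules, by 3.4 kcal/mol. For the next level, going from B3LYP-D3(BJ)/def2-SVP to M06-2X/def2-TZVP//B3LYP-D3(BJ)/def2-SVP, in electronic energy in the gas phase, moves the barrier, counted from the separated molecules, by 0.0 kcal/mol, which counts as about the same. For the remaining one, going from B3LYP-D3(BJ)/def2-SVP to ωB97M-V/def2-TZVP//B3LYP-D3(BJ)/def2-SVP, in electronic energy in the gas phase, raises the barrier, counted from the separated molecules, by 1.6 kcal/mol.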